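`CO[C-:8]([CH:5]=[CH2:3])[N+:1]#[C:2]C`

What does swapping the methoxy group on C8 for a 4-acetylphenyl group do to this ring closure? Here is the methoxy reaction: `CO[C-:8]([CH:5]=[CH2:3])[N+:1]#[C:2]C>>CO[C:8]1=[CH:5][CH2:3][C:2](C)=[N:1]1`. Here is the reactant that carries the other group: `C=C[C-]([N+]#CC)c1ccc(C(C)=O)cc1`. Nothing else differs between the two.

I read the structures. C8 carries the group and is bonded to N1 and C5. C5 is doubly bonded to C3. N1 is triply bonded to C2. C2-C3 forms. C8-C5 rises to a double bond, C5-C3 drops to a single bond, and N1-C2 drops to a double bond. The product has a five-membered ring. So the varied group sits directly on C8, an atom whose bond to C5 changes. It sits on neither end of the new bond, C2 and C3.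

That leaves three questions. How high is each barrier? Where does each step end? What charge sits on each end of the new bond at the transition state? I take them in turn.

I need a convention for the energies. Unless something else is named, an energy here is an electronic energy at ωB97M-V/def2-TZVP on geometries from B3LYP-D3(BJ)/def2-SVP in the gas phase, and a barrier is counted from the reactant at its lowest located minimum. Now the change itself: from the methoxy member to the 4-acetylphenyl member the barrier in electronic energy above the reactant at its lowest located minimum at ωB97M-V/def2-TZVP//B3LYP-D3(BJ)/def2-SVP in the gas phase goes up by 1.2 kcal/mol, from 7.8 kcal/mol to 9.0 kcal/mol. I keep those two figures and look at the pair again with the method behind the geometries. The barrier in electronic energy above the reactant at its lowest located minimum at B3LYP-D3(BJ)/def2-SVP in the gas phase for the methoxy member, 10.1 kcal/mol, is lower than that for the 4-acetylphenyl member, 11.7 kcal/mol.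

Next, the end of the step. Both products carry the same ring and differ in the group on C8. The reaction energy in electronic energy between the separate, relaxed molecules of the two sides at ωB97M-V/def2-TZVP//B3LYP-D3(BJ)/def2-SVP in the gas phase for the methoxy member, -54.4 kcal/mol, is lower than that for the 4-acetylphenyl member, -52.0 kcal/mol.

Now the transition states. I look at each one on its own terms. Bond orders are Wiberg bond orders in the IAO basis and charges are IAO charges, at B3LYP-D3(BJ)/def2-SVP. As for position, the transition state is early in both members. The new bond has two ends, and I take them one at a time. C3 is the methylene end. The charge on C3 at the transition state of the methoxy member, -0.29 e, is more positive than that at the transition state of the 4-acetylphenyl member, -0.32 e. C2 is the other end, the carbon triply bonded to N1 in the reactant. The charge on C2 at the transition state of the methoxy member, 0.01 e, is more negative than that at the transition state of the 4-acetylphenyl member, 0.09 e.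

Does the charge on C2 at the transition state go along with the barrier in this pair?

In this pair the lower barrier in electronic energy above the reactant at its lowest located minimum at ωB97M-V/def2-TZVP//B3LYP-D3(BJ)/def2-SVP in the gas phase goes with the less positive charge on C2 at the transition state.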